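Step to keep in view: `CC(=O)O[C:6]1=[CH:2][CH:8]=[CH:7][C@H:4]1[SiH:1](C)C>>CC(=O)O[C@:6]1([SiH:1](C)C)[CH:2]=[CH:8][CH:7]=[CH:4]1`. On the left, C4 carries a hydrogen and the silyl group, whose silicon Si1 bears two methyl groups and a hydrogen. Its ring neighbour C6 carries the oxygen of the acetate ester group and sits in a ring double bond. On the right, C6 holds both the ester oxygen and the silyl group, while C4 keeps its hydrogen and sits in a ring double bond. The ring has five carbons on each side: C6, C2, C8, C7 and C4, in that order around it.

The step drawn here, read from left to right, is a [1,5]-sigmatropic shift of a silyl group around a cyclopentadiene ring.

Bond by bond: Si1-C6 forms and Si1-C4 breaks. C4-C7 rises to a double bond, and C2-C8 rises to a double bond. C6-C2 drops to a single bond, and C8-C7 drops to a single bond. The right side therefore has two ring double bonds as well, at new positions.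

The saddle point and the minima on both sides were optimised at B3LYP-D3(BJ)/def2-SVP, and every other level below is a single point on those geometries. Open questions: how high does the saddle point lie above the reactant? What number does each other level put on that same saddle point? What energy separates the two sides of the step?

Barriers are counted from the reactant at its lowest located minimum; unless something else is named they are given in electronic energy, in the gas phase, at B3LYP-D3(BJ)/def2-SVP.

For the silyl group to pass from C4 to C6, the calculation finds a barrier of 16.3 kcal/mol in electronic energy above the reactant at its lowest located minimum at B3LYP-D3(BJ)/def2-SVP in the gas phase. Changing the basis set, the same saddle point carries a barrier of 17.0 kcal/mol in electronic energy above the reactant at its lowest located minimum at B3LYP-D3(BJ)/def2-TZVP//B3LYP-D3(BJ)/def2-SVP in the gas phase. Keeping that basis set and changing functional, the computed value is a barrier of 14.6 kcal/mol in electronic energy above the reactant at its lowest located minimum at PBE0-D3(BJ)/def2-TZVP//B3LYP-D3(BJ)/def2-SVP in the gas phase.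

Now the two ends of the step. Between the silyl isomers, the calculation has a reaction energy in electronic energy between the separate, relaxed molecules of the two sides at B3LYP-D3(BJ)/def2-SVP in the gas phase that comes to 8.0 kcal/mol. The second basis set brings a reaction energy in electronic energy between the separate, relaxed molecules of the two sides at B3LYP-D3(BJ)/def2-TZVP//B3LYP-D3(BJ)/def2-SVP in the gas phase that comes to 7.9 kcal/mol. With the second functional on that basis set, the two isomers are separated by a reaction energy in electronic energy between the separate, relaxed molecules of the two sides at PBE0-D3(BJ)/def2-TZVP//B3LYP-D3(BJ)/def2-SVP in the gas phase that comes to 8.8 kcal/mol.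

Back to the saddle point, with each single-point level set beside the geometry's own, in the same order. Set against B3LYP-D3(BJ)/def2-SVP, B3LYP-D3(BJ)/def2-TZVP//B3LYP-D3(BJ)/def2-SVP moves the barrier, counted from the reactant at its lowest located minimum, by 0.7 kcal/mol, which counts as about the same, both in electronic energy in the gas phase. For the remaining level, set against B3LYP-D3(BJ)/def2-SVP, PBE0-D3(BJ)/def2-TZVP//B3LYP-D3(BJ)/def2-SVP lowers the barrier, counted from the reactant at its lowest located minimum, by 1.8 kcal/mol, both in electronic energy in the gas phase.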